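`C[C:3](C)=[N+:4]=[N-:6].CS(=O)(=O)[C:8](C)=[CH2:7]>>CS(=O)(=O)[C@:8]1(C)[N:6]=[N:4][C:3](C)(C)[CH2:7]1`

`C[C:3](C)=[N+:4]=[N-:6].C[C:8](C)=[CH2:7]>>C[C:3]1(C)[N:4]=[N:6][C:8](C)(C)[CH2:7]1`

The pair shown is made of two reactions of a single class: from left to right as drawn, a 1,3-dipolar cycloaddition of a diazo compound to an alkene each time.

Same in both: the left-hand side starts with one diazo compound, two methyl groups on C3, and C3, N4 and N6 in a chain, with a plus charge on N4 and a minus charge on N6. Its partner each time is an alkene whose C7 is a methylene end, double-bonded to C8, and C8 carries one methyl group in both. The right-hand side is a single molecule each time, with a ring of five atoms: C3, N4, N6, C8, C7. Two bonds form, C3-C7 and N6-C8, and these close the ring. C3-N4 drops to a single bond, and so does C7-C8. The formal charges on N4 and N6 are gone. Each right-hand side keeps every atom of its left-hand side.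

Now the one change. In the methylsulfonyl member, C8 bears a methylsulfonyl group, bonded through its sulfur; in the methyl member, a second methyl group stands in that place. So the changed group sits directly on an atom whose bonds change, on either side: on the left on the alkene carbon C8, on the right on the ring carbon C8, bonded there to N6 and C7.

What is compared throughout is the electronic reaction energy at B3LYP-D3(BJ)/def2-SVP; lower means more negative or less positive, and a lower member is named only where the two differ by more than 1.0 kcal/mol; reactants and products keep their gas-phase structures, and the solvent model is applied to these in a single-point calculation; right-hand side less left-hand side, taken between the separate, relaxed molecules of the two sides: that is either member's reaction energy.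

The methylsulfonyl member has a reaction energy of -42.0 kcal/mol in the gas phase, the methyl member one of -36.2 kcal/mol; the two differ by 5.8 kcal/mol, with the methylsulfonyl member the lower.

Taken in a conductor-like polarizable continuum model of acetonitrile, the reaction energy is -40.8 kcal/mol in the methylsulfonyl member's case and -37.8 kcal/mol in the methyl member's; the methylsulfonyl member's reaction energy is the lower of the two, by 3.0 kcal/mol.

Subtracting the methylsulfonyl member's reaction energy from the methyl member's gives the energy of a formal exchange: the methyl member's reaction forwards, the methylsulfonyl member's backwards.

Between the gas phase and the conductor-like model of acetonitrile the shifts in reaction energy are +1.2 kcal/mol for the methylsulfonyl member, -1.6 kcal/mol for the methyl member; the difference reads +5.8 kcal/mol in the gas phase and +3.0 kcal/mol in the conductor-like model of acetonitrile and so changes by 2.8 kcal/mol.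

For 132 pairs from 150 reactions of the class, by size, reaction energies shift by 1.6 kcal/mol in the median and differences change by 0.6 kcal/mol; eight in ten differences change by no more than 1.3 kcal/mol; for the 92 pairs that can be ranked in the gas phase, the ranking in the conductor-like model of acetonitrile is the same in 84, reversed in none and too close to call in 8; this pair is part of that count.

Looking ahead to the next pair of this class, the difference in the gas phase is kept as the estimate in the conductor-like model of acetonitrile, with 1.3 kcal/mol either way covering eight cases out of ten; the lower member stays the lower in 84 of 92 pairs that can be ranked; the 0.6 kcal/mol of a difference compares with 1.6 kcal/mol for a reaction energy on its own: at least double; the counts compare one setting with the other and give no verdict on the continuum model.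

This pair's own difference changes by 2.8 kcal/mol between the two settings, outside the rule's 1.3 kcal/mol; in the gas phase as in the conductor-like model of acetonitrile, the lower reaction energy belongs to the methylsulfonyl member.

How often such an estimate holds was counted on some computed cases of the class; for further cases it may hold less often.

With the geometries unchanged, a better level, ωB97M-V/def2-TZVP, gives gas-phase reaction energies of -46.3 kcal/mol for the methylsulfonyl member and -43.8 kcal/mol for the methyl member. In acetonitrile, by the same solvent shifts as above, they become -45.1 kcal/mol for the methylsulfonyl member and -45.4 kcal/mol for the methyl member, so there the two reaction energies are too close to rank.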